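Student: When methanol meets this acetyl imidate, which bonds go in what order, and how high is the hill?

Start with the drawings. The first partner is `[H]/N=[C:8](\[O:7]C)[C:1](C)=[O:6]`. C8 carries the imine nitrogen, the methoxy oxygen O7 and the neighbouring carbon C1. C1 is a ketone carbon with a methyl group and the oxygen O6. The second partner is methanol, `C[OH:4]`, with H4 on O4. The product is `[H]/N=[C:8](\[O:4]C)[C:1](C)([OH:6])[O:7]C`. Comparing the two sides tells you what must happen. C8-O4 forms, C1-O7 forms and O6-H4 forms. C8-O7 breaks and O4-H4 breaks. The ketone link C1-O6 drops to a single bond. The methoxy group on O7 moves from C8 to the adjacent carbon, and the oxygen of methanol takes its place at C8. The reacting atoms make a ring of six atoms at the transition state.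

What would one expect from the drawings alone? The forecaster reasoned that C8 should be the place where the methanol oxygen enters, owing to the imine nitrogen on it. It reasoned that the tie of O7 to C8 would weaken as O4 binds. The forecaster thought that C1 would accept O7 only once O6 had taken up H4, so it expected O4-H4 to change before C1-O7. The forecaster argued that a small ring and a bridged migration across the two carbons should make the barrier high for a neutral gas-phase step with a single alcohol. It reasoned that addition and proton shift would be largely done when the migration came, so it expected a central transition state. It also expected two distinguishable stages, addition with proton shift and then the migration.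

Now walk the path. A word on conventions: barriers are counted from the complex of the two partners; unless something else is named they are given in electronic energy, in the gas phase, at B3LYP-D3(BJ)/def2-SVP. Also, the charges are IAO charges and the bond orders are of Wiberg's kind, in the IAO basis.

Look at the proton between O4 and O6, and at the distance from O4 to C8: at 25% of the stretch of the path in which the bonds change the electronic energy at B3LYP-D3(BJ)/def2-SVP in the gas phase is 33.7 kcal/mol above the complex of the two partners, with C8-O4 at 1.80 Å (bond order 0.32), C1-O7 at 2.25 Å (0.08), O6-H4 at 1.50 Å (0.19), C8-O7 at 1.43 Å (0.89), O4-H4 at 1.02 Å (0.67).

Next ask where the top is. The transition state lies at 48% of the stretch of the path in which the bonds change. On its position, the blind forecast that the transition state would be central holds: judged by how far the bond changes have come, the transition state is central. The climb to that top is a barrier in electronic energy above the complex of the two partners at B3LYP-D3(BJ)/def2-SVP in the gas phase that comes to 50.6 kcal/mol. A single-point check on the same geometry yields a barrier in electronic energy above the complex of the two partners at ωB97M-V/def2-TZVP//B3LYP-D3(BJ)/def2-SVP in the gas phase that comes to 51.7 kcal/mol. Regarding the height, the blind forecast of 38.0 kcal/mol for the barrier in electronic energy above the complex of the two partners at B3LYP-D3(BJ)/def2-SVP in the gas phase was 12.6 kcal/mol too low.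

What about the sequence? For the proton, along the path O4-H4 and O6-H4 change together. At the imidate carbon, along the path C8-O4 changes before C8-O7, and along the path C1-O7 lags behind C8-O7. The blind forecast that O4-H4 would change before C1-O7 along the path holds: along the path O4-H4 changes before C1-O7. As to the shape of the path, the forecast that the path would run in two stages does not hold: along the path the bonds change in one stage.

Finally look at the product end, where O7 is settling on C1: at 99% of the stretch of the path in which the bonds change the electronic energy at B3LYP-D3(BJ)/def2-SVP in the gas phase is 14.7 kcal/mol above the complex of the two partners, with C8-O4 at 1.38 Å (bond order 0.99), C1-O7 at 1.58 Å (0.78), O6-H4 at 0.97 Å (0.81), C8-O7 at 2.13 Å (0.07), O4-H4 at 1.92 Å (0.05).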